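Two starting structures serve both paths: the aryl azide `N#Cc1ccc([N:7]=[N+:6]=[N-:5])cc1` and the terminal alkyne `[CH:3]#[C:1]c1ncco1`. The paths differ in which end of the azide meets which alkyne carbon. In the azide, N7 carries the benzene ring, with the cyano group para to it, N6 is the central nitrogen and N5 is the terminal one. In the alkyne, C1 carries the oxazole ring, attached through the ring carbon that lies between oxygen and nitrogen, and C3 carries the hydrogen. The names of the paths say where C1 ends up.

On the substituted carbon at substituted nitrogen path, C1 meets N7: `N#Cc1ccc([N:7]=[N+:6]=[N-:5])cc1.c1coc([C:1]#[CH:3])n1>>N#Cc1ccc(-[n:7]2[n:6][n:5][cH:3][c:1]2-c2ncco2)cc1`. Here N7-C1 and N5-C3 form, and the benzene ring on N7 and the oxazole ring on C1 end up on neighbouring ring atoms. On the substituted carbon at terminal nitrogen path, C1 meets N5: `N#Cc1ccc([N:7]=[N+:6]=[N-:5])cc1.c1coc([C:1]#[CH:3])n1>>N#Cc1ccc(-[n:7]2[n:6][n:5][c:1](-c3ncco3)[cH:3]2)cc1`. Here N7-C3 and N5-C1 form, and C3 stands between the two ring-bearing atoms. Each product is a triazole, a ring of five atoms. N6 takes no new bond on either path, and neither new bond touches the cyano group or the oxazole ring.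

How far have the new bonds come at each transition state? How high is each barrier, and which pairing comes with the smaller one? For the progress of the bonds, by bond order is meant the Wiberg bond order in the IAO basis, by charge the IAO charge, at B3LYP-D3(BJ)/def2-SVP. On the position of the saddle points, the transition state is early in both paths. Consider the pairing of C1 with N7: N7-C1 stands at 18% of its change in bond order at the transition state of the substituted carbon at substituted nitrogen path, and N5-C3 stands at 27% of its change in bond order. The rival pairing has its own values: N7-C3 stands at 22% of its change in bond order at the transition state of the substituted carbon at terminal nitrogen path, and N5-C1 stands at 21% of its change in bond order. Within that pairing, the two bonds compare directly: at the transition state of the substituted carbon at terminal nitrogen path, N7-C3 and N5-C1 are about equally far along.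

Now the heights. Here the level is ωB97M-V/def2-TZVP//B3LYP-D3(BJ)/def2-SVP in the gas phase, energies are told in electronic energy and a barrier is measured from the separated molecules, save where something else is named. Set side by side, going from the substituted carbon at terminal nitrogen path to the substituted carbon at substituted nitrogen path lowers the barrier in electronic energy above the separated molecules at ωB97M-V/def2-TZVP//B3LYP-D3(BJ)/def2-SVP in the gas phase by 1.4 kcal/mol, from 19.7 kcal/mol to 18.3 kcal/mol. The substituted carbon at substituted nitrogen path is favoured over the substituted carbon at terminal nitrogen path, of the paths computed.

What sets the two transition states apart? At the azide ends, the two paths are about the same in the charge on N7 and the charge on N5, all at the transition state. And at the alkyne carbons? The pairing of C1 with N7 shows a charge of -0.01 e on C1 at the transition state of the substituted carbon at substituted nitrogen path and a charge of -0.16 e on C3. The pairing of C1 with N5 shows a charge of -0.07 e on C1 at the transition state of the substituted carbon at terminal nitrogen path and a charge of -0.14 e on C3.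

What of the two triazoles themselves? The reaction energy in electronic energy between the separate, relaxed molecules of the two sides at ωB97M-V/def2-TZVP//B3LYP-D3(BJ)/def2-SVP in the gas phase on the substituted carbon at terminal nitrogen path, -74.2 kcal/mol, is lower than that on the substituted carbon at substituted nitrogen path, -71.9 kcal/mol.

And the barriers at the level used for the geometries? The barrier in electronic energy above the separated molecules at B3LYP-D3(BJ)/def2-SVP in the gas phase on the substituted carbon at substituted nitrogen path, 12.1 kcal/mol, is lower than that on the substituted carbon at terminal nitrogen path, 14.3 kcal/mol.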